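Read the labels in `C=CC[N+:7](=[CH2:9])[O-:8].C[C:4]#[C:2]Br>>C=CC[N:7]1[CH2:9][C:4](C)=[C:2](Br)[O:8]1`: C9-C4 and O8-C2 are the two bonds you have to make, C9-N7 drops to a single bond, C4-C2 drops to a double bond, and you will find no bond that breaks outright. The step drawn here, read from left to right, is a 1,3-dipolar cycloaddition of a nitrone to an alkyne.

What are you looking at on the left? `C=CC[N+:7](=[CH2:9])[O-:8]` is the nitrone. N7 carries a formal positive charge and has three neighbours: the methylene end C9, joined to it by a double bond; O8, joined by a single bond and carrying a formal negative charge; and an allyl group, attached through its methylene carbon. The far end of that allyl group holds a carbon-carbon double bond with no label on it, and you find it unchanged in the product. C9 carries two hydrogens beside its bond to N7.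

The partner, `C[C:4]#[C:2]Br`, is the alkyne, with C4 and C2 joined by a triple bond. What sits on those two carbons? C4 bears a methyl group and C2 bears a bromine atom.

Which atom goes to which? Follow the labels: C9 of the nitrone joins C4, the carbon with the methyl group, and O8 joins C2, the carbon with the bromine. At the saddle point the reacting atoms C9, C4, C2, O8 and N7 form a ring of five atoms.

And on the right? In `C=CC[N:7]1[CH2:9][C:4](C)=[C:2](Br)[O:8]1` you can walk round a closed ring, from N7 to C9, on to C4, across the double bond to C2, then to O8 and back to N7. The formal charges of the nitrone are gone from the drawing. Every group stays on the atom where it began: the allyl group on N7, the methyl group on C4, the bromine on C2. C9 is now a methylene group between N7 and C4.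

So you know what has to change. How far along the path, then, do the two new bonds stand at the saddle point, and how does this step compare with others of its kind?

Counted from the complex of the two partners, the energies are electronic, at B3LYP-D3(BJ)/def2-SVP in the gas phase; how far a bond has come is measured by the share made of its change in Wiberg bond order from end to end of the path. 14.4 kcal/mol up to the saddle point, -48.1 kcal/mol from end to end of the path. At the saddle point C9-C4 measures 2.24 Å (bond order 0.31) and O8-C2 measures 2.15 Å (bond order 0.28). The 223 steps of its class, computed alike, have a median of 31% for how far the two forming bonds have come at the saddle point, and eight of ten lie between 28% and 33%; here it is 29% on the mean: this step lies at the lower edge of that span, within a point of its end. Of these steps the half with a reaction energy of -43.3 kcal/mol or under has its saddle points at a median of 29%, the other half at 32%: in this class the bonds have come less far at the saddle points of the more downhill steps; this step is of the more downhill half. Its class beside two others computed alike, in the order of their median reaction energies; each gives that median and the median of how far the bonds have come at the saddle points: this step's class, 223 steps: -43.3 kcal/mol, 31%; a propargyl Claisen-type [3,3]-sigmatropic rearrangement to an allene, 120 steps: -24.9 kcal/mol, 38%; a 1,5-shift of an acyl group between the two oxygens of an enol ester of a 1,3-dicarbonyl compound, 73 steps: +0.3 kcal/mol, 50%. Eight of ten or more of the steps of this step's class keep within 3 points of its median; allow for as much on a next step of the class; less far the more downhill that next step is.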